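`CO[C:6](=O)[C@:1]1(C)[CH:4]=[CH:8][CH:3]=[C:2]1Br`

Which bonds have to be made and broken, C6-C2 and C6-C1 among them, in `CO[C:6](=O)[C@:1]1(C)[CH:4]=[CH:8][CH:3]=[C:2]1Br>>CO[C:6](=O)[C@:2]1(Br)[C:1](C)=[CH:4][CH:8]=[CH:3]1`? As drawn, from left to right, this step is a [1,5]-sigmatropic shift of an acyl group around a cyclopentadiene ring.

C6-C2 forms and C6-C1 breaks, and C6 is the carbonyl carbon of the ester group. C6 keeps its two oxygen atoms on both sides of the drawing, and the methoxy group stays on it. The whole ester group therefore passes from C1 to C2, and these two atoms are neighbours in the five-membered ring.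

The reactant `CO[C:6](=O)[C@:1]1(C)[CH:4]=[CH:8][CH:3]=[C:2]1Br` has C1 as the saturated carbon of its cyclopentadiene ring. C1 carries the methyl group and the ester group, and its ring neighbours are C2 and C4. C2 carries the bromine atom and stands in a double bond to C3. C4 stands in a double bond to C8. C3 and C8 each carry one hydrogen and are linked by a single bond, and C4 and C8 carry one hydrogen each as well.

The ring's double bonds change places in the same step. C1-C4 rises to a double bond, and C3-C8 rises to a double bond. C2-C3 drops to a single bond, and C8-C4 drops to a single bond.

In the product `CO[C:6](=O)[C@@:2]1(Br)[CH:3]=[CH:8][CH:4]=[C:1]1C`, the saturated ring carbon is C2, which now bears both the bromine atom and the ester group and is the stereocentre. C1 now bears the methyl group alone, beside its new double bond.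

Electronic energies in the gas phase, barriers from the reactant at its lowest located minimum; both levels on geometries from B3LYP-D3(BJ)/def2-SVP. This step's barrier reads 33.2 kcal/mol at B3LYP-D3(BJ)/def2-SVP and 33.9 kcal/mol at B3LYP-D3(BJ)/def2-TZVP, a move by +0.7 kcal/mol. Its class, 136 steps computed alike, has a median of +0.3 kcal/mol for that change, with eight of ten from -0.4 kcal/mol to +0.8 kcal/mol: this step lies inside that span. The class's median move, +0.3 kcal/mol, is small: what counts on a next step of this class computed alike is the allowance: the barrier at B3LYP-D3(BJ)/def2-SVP with the median added came within 0.7 kcal/mol of the barrier at B3LYP-D3(BJ)/def2-TZVP in eight of ten or more of these steps. For this step too the sum came within the allowance: 33.5 kcal/mol, 0.4 kcal/mol from its barrier at B3LYP-D3(BJ)/def2-TZVP; with nothing added the two barriers lie 0.7 kcal/mol apart; this step is one of the 136 steps counted.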